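The forecaster saw the structures in `C/[N+:7]([CH2-:6])=[CH:4]\C.C/[CH:5]=[CH:1]/OC(F)(F)F>>C[N:7]1[CH2:6][C@@H:1](OC(F)(F)F)[C@H:5](C)[C@H:4]1C`, the bonds that change, the level of theory and the medium, but it saw no number of the calculation. The step drawn here, read from left to right, is a 1,3-dipolar cycloaddition of an azomethine ylide to an alkene. Partner A is `[CH2-:6]/[N+:7](C)=[CH:4]/C`, which bears C4, C6 and N7, and partner B is `C/[CH:5]=[CH:1]/OC(F)(F)F`, which bears C1 and C5. Two bonds form, C4-C5 and C6-C1, and they close a five-membered ring that contains N7. The C5-C1 double bond drops to a single bond, and the C4-N7 double bond drops to a single bond as well. C1 carries the trifluoromethoxy group, C4 and C5 each carry a methyl group, and C6 is a methylene end.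

The forecaster pictured partner A as the electron-rich partner, with the bare methylene C6 as its most nucleophilic end. It reasoned that C1 should be the more electrophilic alkene carbon, because the trifluoromethoxy group would withdraw strongly through the bond framework. The forecaster expected C6-C1 to be the more advanced of the forming bonds. It expected C4-C5 to be the longer one, since that contact should join two methyl-bearing carbons with a weaker orbital match. The forecaster reasoned that the alkene would be neither a strong acceptor nor a strong donor, and that the ylide would have limited stabilisation. It expected the free-energy barrier to combine an entropic penalty for bringing the two molecules into contact with an enthalpic cost. The forecaster expected an early transition state, because both forming bonds should still be long and the ring should still be open.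

The first question for the calculation is the height of the climb. What follows is free energy (low modes after Grimme, 1 M) at M06-2X/def2-TZVP on geometries from B3LYP-D3(BJ)/def2-SVP in the gas phase, with each barrier counted from the separated molecules, wherever nothing else is named. The step has a 10.5 kcal/mol barrier at M06-2X/def2-TZVP//B3LYP-D3(BJ)/def2-SVP in the gas phase, in free energy (low modes after Grimme, 1 M), above the separated molecules. The blind forecast of 23.0 kcal/mol for the barrier in free energy (low modes after Grimme, 1 M) above the separated molecules at M06-2X/def2-TZVP//B3LYP-D3(BJ)/def2-SVP in the gas phase came out 12.5 kcal/mol too high. Across the whole step there is a -56.4 kcal/mol reaction energy at M06-2X/def2-TZVP//B3LYP-D3(BJ)/def2-SVP in the gas phase, in free energy (low modes after Grimme, 1 M), between the separate, relaxed molecules of the two sides.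

Two further energies describe what happens to the partners at the saddle point. The electronic distortion energy of partner A at B3LYP-D3(BJ)/def2-SVP in the gas phase, 3.6 kcal/mol, is smaller than that of partner B, 5.1 kcal/mol. The contact of the partners brings an electronic interaction energy of -14.8 kcal/mol between the two distorted partners at the transition state at B3LYP-D3(BJ)/def2-SVP in the gas phase. Among the frontier orbitals of the separate molecules, the gap from the HOMO of partner A to the LUMO of partner B at B3LYP-D3(BJ)/def2-SVP, 4.0 eV, is smaller than the gap from the HOMO of partner B to the LUMO of partner A at B3LYP-D3(BJ)/def2-SVP, 7.2 eV.

The geometry comes next. The saddle point is the exo one, and its reacting atoms form a ring of five atoms. Endo and exo go by the alkene's methyl group here, and not by its ether group. The optimised structure has a C4-C5 distance of 2.57 Å at the transition state. The forecast of 2.40 Å for C4-C5 came out 0.17 Å too short. At the other end of the ring, the structure has a C6-C1 distance of 2.51 Å. The forecast of 2.20 Å for C6-C1 came out 0.31 Å too short. The product end of the path then shows a C4-C5 distance of 1.56 Å at the product end of the path and a C6-C1 distance of 1.54 Å.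

The same saddle point can also be read through its electronic structure. Bond orders are Wiberg bond orders in the IAO basis and charges are IAO charges, at B3LYP-D3(BJ)/def2-SVP. The forming bonds carry a bond order of 0.19 for C4-C5 at the transition state and a bond order of 0.21 for C6-C1. The bonds within the partners stand at a bond order of 1.35 for C4-N7, a bond order of 1.69 for C5-C1 and a bond order of 1.33 for C6-N7. C4-C5 has covered 17% of the way to its product bond order, and C6-C1 has covered 18% of the way to its product bond order. C6-C1 and C4-C5 are about equally far along at the transition state, and the structure has a synchronicity of 0.97 at the transition state. The two forming bonds have made 18% of their change in bond order on average at the transition state. The blind forecast that the transition state would be early holds: the saddle point is early.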